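`[H]/[N:7]=[C:1](/N)[C:5](N)=[C:9](C)C`

Two bonds have to be made here, C1-C9 and C5-N7, and none is cut outright. The starting material is `[H]/[N:7]=[C:1](/N)[C:5](N)=[C:9](C)C`. In it N7 is doubly bonded to C1, C1 is singly bonded to C5, and C5 is doubly bonded to C9, the carbon that carries the two methyl groups. C1 and C5 each hold an amino group. So the four atoms N7, C1, C5 and C9 make a chain with a double bond at either end.

In the product `C[C:9]1(C)[C:5]2(N)[NH:7][C:1]21N` each end of that chain is tied to the inner atom on the other side. C1-C9 forms and closes a three-membered carbon ring on the C1, C5 edge. C5-N7 forms and closes a second three-membered ring, this one with nitrogen in it, on that same edge. C5-C9 drops to a single bond. C1-N7 drops to a single bond as well. What comes out is a small bicycle: two triangles that share one side, with both amino groups sitting on the shared carbons. At the saddle point the reacting atoms form a ring of four atoms.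

A bench chemist who looks at this drawing asks two plain things. How high is the hill between the open chain and the bicycle? And how does the answer differ from one level of theory to another? Before any energy, the conventions: the level is B3LYP-D3(BJ)/def2-SVP in the gas phase and the energies are given in electronic energy, unless something else is named; a barrier is counted from the minimum at the reactant end of the path.

For the height of the hill, the barrier in electronic energy above the minimum at the reactant end of the path in the gas phase, always with the saddle point and the minima on both sides as optimised at B3LYP-D3(BJ)/def2-SVP, comes to 84.8 kcal/mol at B3LYP-D3(BJ)/def2-SVP, 84.5 kcal/mol at B3LYP/def2-SVP, 87.0 kcal/mol at M06-2X/def2-TZVP and 86.1 kcal/mol at ωB97M-V/def2-TZVP.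

What about the far side of the hill? At the geometry's own level the bicycle comes out with a 58.9 kcal/mol reaction energy in electronic energy between the minima at the two ends of the path at B3LYP-D3(BJ)/def2-SVP in the gas phase.

Now the other levels, one at a time, starting with the one whose name stands nearest to the geometry's own. As for the barrier there, set against B3LYP-D3(BJ)/def2-SVP, B3LYP/def2-SVP//B3LYP-D3(BJ)/def2-SVP moves the barrier, counted from the minimum at the reactant end of the path, by 0.3 kcal/mol, which counts as about the same, both in electronic energy in the gas phase. Between the open chain and the bicycle this level finds a 58.0 kcal/mol reaction energy in electronic energy between the minima at the two ends of the path at B3LYP/def2-SVP//B3LYP-D3(BJ)/def2-SVP in the gas phase.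

Next comes the first of the two levels with the other basis set. Here set against B3LYP-D3(BJ)/def2-SVP, M06-2X/def2-TZVP//B3LYP-D3(BJ)/def2-SVP raises the barrier, counted from the minimum at the reactant end of the path, by 2.2 kcal/mol, both in electronic energy in the gas phase. For the bicycle against the open chain the single points yield a 52.9 kcal/mol reaction energy in electronic energy between the minima at the two ends of the path at M06-2X/def2-TZVP//B3LYP-D3(BJ)/def2-SVP in the gas phase.

One level remains. On the product side it has a 55.1 kcal/mol reaction energy in electronic energy between the minima at the two ends of the path at ωB97M-V/def2-TZVP//B3LYP-D3(BJ)/def2-SVP in the gas phase. As for the hill itself, set against B3LYP-D3(BJ)/def2-SVP, ωB97M-V/def2-TZVP//B3LYP-D3(BJ)/def2-SVP raises the barrier, counted from the minimum at the reactant end of the path, by 1.3 kcal/mol, both in electronic energy in the gas phase.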